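Question: how high is the barrier for the shift of the ethyl group in `[H]/[N:1]=[N+:7]([CH2:4]C)/C(N)=[C-:9]/C`, and how does the number differ from one level of theory to another?

Two bonds carry the step: C4-N7 breaks and C4-C9 forms. With labels the reaction is `[H]/[N:1]=[N+:7](/C(N)=[C-:9]/C)[CH2:4]C>>[H]/[N:1]=[N:7]/C(N)=[C:9](/C)[CH2:4]C`. In the reactant `[H]/[N:1]=[N+:7](/C(N)=[C-:9]/C)[CH2:4]C` the methylene carbon C4 of the ethyl group is bonded to N7, which is drawn with a positive formal charge. N7 is also double-bonded to N1 and single-bonded to the carbon that bears the amino group. That carbon is double-bonded to C9, which is drawn with a negative formal charge and bears a methyl group. C9 and N7 are thus separated by one carbon atom, and the ethyl group passes from N7 to C9. In the product `[H]/[N:1]=[N:7]/C(N)=[C:9](/C)[CH2:4]C` both formal charges are gone, C9 holds the ethyl group beside its methyl group, and N7 keeps its two remaining neighbours.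

What does this transfer cost, and what does it give back? A convention comes before any energy: the level is B3LYP-D3(BJ)/def2-SVP in the gas phase and the energies are given in electronic energy, unless something else is named; a barrier is counted from the minimum at the reactant end of the path. At the geometry's own level, the optimised saddle point and reactant minimum yield a barrier in electronic energy above the minimum at the reactant end of the path at B3LYP-D3(BJ)/def2-SVP in the gas phase that comes to 36.7 kcal/mol. Between reactant and product lies a -62.1 kcal/mol reaction energy in electronic energy between the minima at the two ends of the path at B3LYP-D3(BJ)/def2-SVP in the gas phase.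

Which numbers do the two other levels assign to the same step? Each of them is a single point on the optimised structures. The next level in turn supplies a barrier in electronic energy above the minimum at the reactant end of the path at M06-2X/def2-TZVP//B3LYP-D3(BJ)/def2-SVP in the gas phase that comes to 39.9 kcal/mol. As for the shift, set against B3LYP-D3(BJ)/def2-SVP, M06-2X/def2-TZVP//B3LYP-D3(BJ)/def2-SVP raises the barrier, counted from the minimum at the reactant end of the path, by 3.2 kcal/mol, both in electronic energy in the gas phase. For the whole step this level has a -65.8 kcal/mol reaction energy in electronic energy between the minima at the two ends of the path at M06-2X/def2-TZVP//B3LYP-D3(BJ)/def2-SVP in the gas phase.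

The third level returns a barrier in electronic energy above the minimum at the reactant end of the path at ωB97M-V/def2-TZVP//B3LYP-D3(BJ)/def2-SVP in the gas phase that comes to 39.0 kcal/mol. Here, set against B3LYP-D3(BJ)/def2-SVP, ωB97M-V/def2-TZVP//B3LYP-D3(BJ)/def2-SVP raises the barrier, counted from the minimum at the reactant end of the path, by 2.3 kcal/mol, both in electronic energy in the gas phase. The step closes at this level with a -66.0 kcal/mol reaction energy in electronic energy between the minima at the two ends of the path at ωB97M-V/def2-TZVP//B3LYP-D3(BJ)/def2-SVP in the gas phase.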